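The groups at the reacting atoms can be read straight from the reaction as drawn: `[CH:8]#[N+:6][NH-:3].CCOC(=O)/[CH:7]=[CH:9]/C>>CCOC(=O)[C@@H:7]1[CH:8]=[N:6][NH:3][C@H:9]1C`. The nitrile imine `[CH:8]#[N+:6][NH-:3]` carries hydrogen alone on its two ends: C8 bears one hydrogen, N3 bears one hydrogen, and no carbon group stands on either atom. The central atom N6 carries the formal positive charge and N3 the formal negative charge, while C8 is joined to N6 by a triple bond and N6 to N3 by a single bond. The alkene `CCOC(=O)/[CH:7]=[CH:9]/C` has a different group on each of its two carbons. C7 bears the ester group, an ethyl ester attached through its carbonyl carbon, and one hydrogen. C9 bears a methyl group and one hydrogen. The ethyl group of the ester is separated from C7 by the carbonyl carbon and an oxygen. As drawn, the ester group and the methyl group stand trans across the double bond C7-C9.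

The step drawn here, read from left to right, is a 1,3-dipolar cycloaddition of a nitrile imine to an alkene.

Two bonds form, and each joins one end of the nitrile imine to one end of the alkene. C8-C7 forms between the hydrogen-bearing carbon of the nitrile imine and the ester-bearing carbon of the alkene. N3-C9 forms between the nitrogen end of the nitrile imine and the methyl-bearing carbon of the alkene. No bond breaks as drawn. C8-N6 drops from a triple to a double bond, and C7-C9 drops to a single bond. N6 and N3 are joined by a single bond on both sides of the drawing, and the formal charges on these two atoms are gone from the product as drawn. The product `CCOC(=O)[C@@H:7]1[CH:8]=[N:6][NH:3][C@H:9]1C` is a five-membered ring of three carbons and two nitrogens, running through C7, C8, N6, N3 and C9. In it, C8 keeps its hydrogen and is doubly bonded to N6, and N3 keeps its hydrogen and is singly bonded to N6 and C9. C7 holds the ester group and C9 the methyl group; these two ring atoms are neighbours, and each is a stereocentre as drawn. At the saddle point, the reacting atoms C8, C7, C9, N3 and N6 form a ring of five atoms.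

Counted from the complex of the two partners, the energies are electronic, at B3LYP-D3(BJ)/def2-SVP in the gas phase; how far a bond has come is measured by the share made of its change in Wiberg bond order from end to end of the path. The step has a barrier of 11.3 kcal/mol and a reaction energy of -51.0 kcal/mol. The saddle point has C8-C7 at 2.38 Å (bond order 0.23) and N3-C9 at 2.28 Å (bond order 0.27). There the two forming bonds have come 25% of their way on the mean; in its class, 273 steps computed alike, the median is 23% and eight of ten lie between 19% and 26%: this step lies at the upper edge of that span, within a point of its end. Halved at the median of their reaction energies, -56.0 kcal/mol, these steps show a median of 22% at the saddle points of the more downhill half and of 25% in the other half: in this class the bonds have come less far at the saddle points of the more downhill steps; this step is of the less downhill half. Over 87 classes computed alike the classes' saddle points lie at a median of 27% in the most downhill third of the classes, by their median reaction energies (-107.9 kcal/mol to -31.5 kcal/mol), of 39% in the middle third and of 51% in the third at the uphill end (-9.5 kcal/mol to +39.7 kcal/mol); this step's class, at -56.0 kcal/mol, stands in the first third; for related steps textbooks know this direction, the more downhill the earlier the saddle point, as the Hammond postulate. On a next step of this step's class allow for 4 points to either side of the class's median: eight of ten or more of its steps lie within that; less far the more downhill that next step is.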